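The problem as it is set. Take `[H]/N=[C:8](/N)[CH3:9].O=[C:6]=[O:1]>>[H]/N=[C:8](/N)[O:1][C:6](=O)[CH3:9]`. How high is the barrier, and which of the two forming bonds, C9-C6 or C8-O1, is further along at the transition state? The convention is this: unless something else is named, an energy here is an electronic energy at B3LYP-D3/TZVP in the gas phase, and a barrier is counted from the separate reactants, each as the data set optimised it on its own. The RGD1 data set gives the energies, at B3LYP-D3/TZVP; ours, on the set's geometries, are the bond orders and charges, at B3LYP-D3(BJ)/def2-SVP; the set assigned the saddle point to this reaction with a trained classifier, and it reports no path followed from it at a DFT level.

I read the structures. One reactant is `[H]/N=[C:8](\[CH3:9])N`. Its carbon C8 carries an imine nitrogen, an amino group and the methyl carbon C9. The other reactant is `O=[C:6]=[O:1]`, with C6 between two oxygens, one of them O1. The product is one molecule, `[H]/N=C(/N)OC(C)=O`.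

Which bonds change? In the product C8 is bonded to O1. O1 is bonded to C6. C6 carries the methyl carbon C9. So C9-C6 forms. C8-O1 forms. C9-C8 breaks. C6-O1 drops to a single bond. I commit to that list.

What kind of transition state? The four reacting atoms are C8, C9, C6 and O1. They close a ring of four atoms. I keep that picture.

What would one guess from the structures alone? The forecaster reasoned that the methyl carbon would have to attack C6 while O1 attacks C8. It reasoned that an alkyl group should migrate poorly, because the carbon-carbon bond was thought to be strong and apolar. The forecaster argued that the two nitrogens on C8 should stabilise positive charge there, so that the breaking bond would be somewhat advanced. It reasoned that this help could not make up for the poor overlap expected in a four-centre ring. The barrier was expected to stand above that of ordinary additions to this partner. The forecaster pictured the breaking bond as stretched, and it expected the forming carbon-carbon bond to be somewhat longer than the breaking one.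

Now the barrier. The calculation gives a barrier in electronic energy at B3LYP-D3/TZVP in the gas phase (above the separate reactants, each as the data set optimised it on its own) that comes to 93.1 kcal/mol. On the height: the blind forecast of 60.0 kcal/mol for the barrier in electronic energy at B3LYP-D3/TZVP in the gas phase (above the separate reactants, each as the data set optimised it on its own) was 33.1 kcal/mol too low.

What of the two sides? The calculation gives a 14.8 kcal/mol reaction energy in electronic energy at B3LYP-D3/TZVP in the gas phase (between the molecules of the two sides, each as the data set optimised it on its own). For the way back it gives a reverse barrier of 78.3 kcal/mol in electronic energy at B3LYP-D3/TZVP in the gas phase (above the product as the data set optimised it on its own).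

Next, the geometry of the ring. The calculation gives 1.97 Å for C9-C6 and 2.16 Å for C8-O1 and 2.24 Å for C9-C8 at the transition state. On the forming carbon-carbon bond: the forecast of 2.15 Å for C9-C6 was 0.18 Å too long. On the breaking bond: the forecast of 2.05 Å for C9-C8 was 0.19 Å too short.

How far has each bond come? I need a measure: by bond order is meant the Wiberg bond order in the IAO basis, by charge the IAO charge, at B3LYP-D3(BJ)/def2-SVP on the data set's geometries. On the breaking bond: C9-C8 has made 75% of its change in bond order at the transition state. On the two forming bonds: C9-C6 has made 49% of its change in bond order, and C8-O1 has made 15% of its change in bond order. I set the two forming bonds side by side, and the bond order of C8-O1 at the transition state, 0.14, is smaller than that of C9-C6, 0.49. The carbon-oxygen bond inside the ring shows a bond order of 1.55 for C6-O1 at the transition state.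

Where does the charge sit? The methyl carbon shows a charge of -0.61 e on C9, and its old partner shows a charge of 0.43 e on C8.

The answer: a barrier of 93.1 kcal/mol in electronic energy at B3LYP-D3/TZVP in the gas phase (above the separate reactants, each as the data set optimised it on its own); C9-C6 further along than C8-O1 at the transition state.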